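Which alkyne carbon does the methylene end of `O=C1CC[N+:7](=[CH2:5])[N-:4]1` take when it meets `C[C:1]#[C:6]c1ccccc1Cl`?

Start with the drawn structures. In the ring partner, N7 carries a formal positive charge and N4 a formal negative charge. C5 is the methylene group, doubly bonded to N7, and N4 stands next to the ring carbonyl group. In the alkyne, C1 bears the methyl group and C6 bears the chlorophenyl ring. C5 and N4 are the two ends that can take up the triple bond, and two bonds form on each path.

How can those ends be paired? On path 1, drawn as `O=C1CC[N+:7](=[CH2:5])[N-:4]1.C[C:1]#[C:6]c1ccccc1Cl>>C[C:1]1=[C:6](c2ccccc2Cl)[N:4]2C(=O)CC[N:7]2[CH2:5]1`, C5-C1 forms and N4-C6 forms. The product, `C[C:1]1=[C:6](c2ccccc2Cl)[N:4]2C(=O)CC[N:7]2[CH2:5]1`, has the chlorophenyl ring on the carbon bonded to N4. On path 2, drawn as `O=C1CC[N+:7](=[CH2:5])[N-:4]1.C[C:1]#[C:6]c1ccccc1Cl>>C[C:1]1=[C:6](c2ccccc2Cl)[CH2:5][N:7]2CCC(=O)[N:4]21`, C5-C6 forms and N4-C1 forms. The product, `C[C:1]1=[C:6](c2ccccc2Cl)[CH2:5][N:7]2CCC(=O)[N:4]12`, has the methyl group on the carbon bonded to N4.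

What do the two products share? Each holds two rings of five atoms that meet at the nitrogen-nitrogen bond. The carbonyl group and the two methylene groups of the old ring appear unchanged on both sides. On both paths C5-N7 drops to a single bond, and the triple bond between C1 and C6 becomes a double bond.

How close have the reacting atoms come on path 1 at the saddle point? The optimised structure has 2.09 Å for C5-C1 and 2.52 Å for N4-C6 at the transition state of path 1. Which of the two new bonds has come further there? By bond order is meant the Wiberg bond order in the IAO basis, at B3LYP-D3(BJ)/def2-SVP. C5-C1 is further along than N4-C6 at the transition state of path 1, and on average the two forming bonds stand at 27% of their change in bond order at the transition state of path 1.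

And the other pairing? Here the calculation has 2.19 Å for C5-C6 and 2.24 Å for N4-C1 at the transition state of path 2, and on average the two forming bonds stand at 29% of their change in bond order.

How high is each barrier? Unless something else is named, an energy here is an electronic energy at ωB97M-V/def2-TZVP on geometries from B3LYP-D3(BJ)/def2-SVP in the gas phase and a barrier is counted from the separated molecules. From path 1 to path 2 the barrier in electronic energy above the separated molecules at ωB97M-V/def2-TZVP//B3LYP-D3(BJ)/def2-SVP in the gas phase goes down by 1.1 kcal/mol, from 8.8 kcal/mol to 7.7 kcal/mol.

Which path does the calculation favour? At ωB97M-V/def2-TZVP, path 2 is favoured over path 1, of the paths computed. The levels tried differ on this verdict: some of them name the other path.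

Do the two transition states differ in how far the forming bonds have come on average? The mean share of their change in bond order that the two forming bonds have made at the transition state of path 1, 27%, and that at the transition state of path 2, 29%, are about the same.

Do they differ in how evenly the two bonds form? The synchronicity at the transition state of path 2, 0.87, is larger than that at the transition state of path 1, 0.58.

Where do they stand between the separate molecules and the products? The transition state is early in both paths.

How do the two products compare in energy? The reaction energy in electronic energy between the separate, relaxed molecules of the two sides at ωB97M-V/def2-TZVP//B3LYP-D3(BJ)/def2-SVP in the gas phase on path 2, -58.3 kcal/mol, is lower than that on path 1, -56.1 kcal/mol.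

One question is left: what do the barriers look like at the level of the geometries? In the calculation, the barrier in electronic energy above the separated molecules at B3LYP-D3(BJ)/def2-SVP in the gas phase on path 1, 2.1 kcal/mol, and that on path 2, 2.8 kcal/mol, are about the same.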